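A: Start at the reactant end of the path, with every bond still as drawn. The step on the table is `Fc1cccc([C@@H:9]2[CH2:4][CH:3]=[N:8]2)c1>>Fc1cccc(/[CH:9]=[N:8]\[CH:3]=[CH2:4])c1`.

B: Read me the left side, atom by atom.

A: The drawn ring has four atoms. C9 is bonded to C4, C4 to C3, C3 to N8 by a double bond, and N8 back to C9. C9 carries one hydrogen and the aryl group, a phenyl ring with fluorine meta to the point of attachment. C4 is a methylene carbon, and C3 carries one hydrogen. C9 is a stereocentre as drawn.

B: And the right side?

A: An open chain that runs C9, N8, C3, C4. C9 keeps its aryl group and its hydrogen and carries a double bond to N8. N8 is singly bonded to C3, and C3 is doubly bonded to C4, which keeps its two hydrogens. No hydrogen moves, and the fluorine stays where it is on the aryl ring. The left side has one double bond outside the aryl ring, the right side has two.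

B: What has to happen to the bonds, then?

A: C4-C9 breaks. C4-C3 rises to a double bond. N8-C9 rises to a double bond. C3-N8 drops to a single bond. One bond breaks and three change their order, and the other atoms stay joined as they were. As drawn, from left to right, this step is a four-electron ring opening of a 1-azetine.

B: What stays open?

A: How high is the barrier? Where does the transition state lie among the bond changes? Does the path run through one stage or several? And where does C4-C9 stand in its own change?

B: Then walk the path. What do we watch?

A: The ring bond that breaks, and the energy beside it. What follows is electronic energy at B3LYP-D3(BJ)/def2-SVP in the gas phase wherever nothing else is named, with each barrier counted from the minimum at the reactant end of the path. The bond orders are of Wiberg's kind, in the IAO basis and the charges are IAO charges. Look at that ring bond now: at 2% of the stretch of the path in which the bonds change the electronic energy at B3LYP-D3(BJ)/def2-SVP in the gas phase is 10.4 kcal/mol above the minimum at the reactant end of the path, with C4-C9 at 1.75 Å (bond order 0.91).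

B: Where is the top of the barrier?

A: Judged by how far the bond changes have come, the transition state is central. In numbers, the transition state comes at 43% of the stretch of the path in which the bonds change.

B: And its height?

A: The calculation gives a 34.6 kcal/mol barrier in electronic energy above the minimum at the reactant end of the path at B3LYP-D3(BJ)/def2-SVP in the gas phase. Beside it stands a 39.2 kcal/mol barrier in electronic energy above the minimum at the reactant end of the path at ωB97M-V/def2-TZVP//B3LYP-D3(BJ)/def2-SVP in the gas phase.

B: Is there any resting place along the way, or does the path run straight through?

A: The path has a single stage.

B: Now the breaking bond on its own account. Where does its change reach the middle?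

A: C4-C9 reaches half of its change at 45% of the stretch of the path in which the bonds change.

B: Past the saddle point, what is there to look at?

A: The same ring bond once more, now with the chain taking form around it: at 51% of the stretch of the path in which the bonds change the electronic energy at B3LYP-D3(BJ)/def2-SVP in the gas phase is 33.4 kcal/mol above the minimum at the reactant end of the path, with C4-C9 at 2.23 Å (bond order 0.41). The point at 51% of that stretch is not the path's end: its energy stands 40.5 kcal/mol above the minimum at the product end of the path. The step as a whole has a reaction energy of -7.1 kcal/mol in electronic energy between the minima at the two ends of the path at B3LYP-D3(BJ)/def2-SVP in the gas phase.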